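The hydrogen member is drawn as `C1CCC([NH2+:4][BH3-:8])C1.[CH2:7]=[O:9]>>C1CCC([NH:4][BH2:8])C1.[CH3:7][OH:9]`, and the methyl member as `C1CCC([NH2+:4][BH3-:8])C1.C[CH:7]=[O:9]>>C1CCC([NH:4][BH2:8])C1.C[CH2:7][OH:9]`. The pair shown is made of two reactions of a single class: from left to right as drawn, a transfer of two hydrogens from an amine borane to a carbonyl group each time.

The single change between the two structures is the group on C7: a hydrogen atom in the hydrogen member, a methyl group in the methyl member. The left-hand side of each reaction holds two molecules. One is the cyclopentyl amine borane, in which N4 bears H4 and a formal plus charge, and B8 bears H8 and a formal minus charge. The other is the carbonyl partner with its C7-O9 double bond: formaldehyde in the hydrogen member, acetaldehyde in the methyl member. The right-hand side also holds two molecules: the uncharged cyclopentyl aminoborane and an alcohol, which is methanol in the hydrogen member and ethanol in the methyl member. In both members, H8-C7 and H4-O9 are the new bonds, while B8-H8 and H4-N4 are gone. C7-O9 drops to a single bond. The changed group stands directly on C7, an atom whose bonds change. On the left-hand side, C7 is the carbonyl carbon; on the right-hand side, C7 also carries the former H8 and is singly bonded to O9. On both sides, the group belongs to a different molecule from N4 and B8.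

The reaction energies compared come from the single level B3LYP-D3(BJ)/def2-SVP, for the gas phase; lower means more negative or less positive, and a lower member is named only where the two differ by more than 1.0 kcal/mol; structures are not part of the comparison: reactants and products are those of B3LYP-D3(BJ)/def2-SVP, and so are the harmonic frequencies; either member's reaction energy is a difference between the separate, relaxed molecules of the two sides: right-hand side less left-hand side; in the free energies the temperature is 298.15 K and each molecule is an ideal gas at 1 atm. The hydrogen member's reaction energy in electronic energy amounts to -25.7 kcal/mol, the methyl member's to -20.3 kcal/mol: a difference of 5.4 kcal/mol, and the hydrogen member lies lower. For the reaction energy in free energy the calculation returns -24.5 kcal/mol for the hydrogen member and -18.2 kcal/mol for the methyl member: a difference of 6.3 kcal/mol, and the hydrogen member lies lower. The methyl member's reaction energy less the hydrogen member's equals the energy of an exchange on paper, in which the methyl member's reaction runs forwards and the hydrogen member's backwards. The step from electronic energy to free energy changes the reaction energy of the hydrogen member by +1.2 kcal/mol and that of the methyl member by +2.1 kcal/mol; with its sign, the difference is +5.4 kcal/mol before and +6.3 kcal/mol after the change, 0.9 kcal/mol apart. For this class the count runs over 271 pairs, which draw on 249 reactions: a reaction energy shifts by 2.0 kcal/mol in the median, a difference by 0.4 kcal/mol (sizes only); eight in ten differences change by 0.8 kcal/mol at most; for the 198 pairs that can be ranked in electronic energy, the ranking in free energy is the same in 184, reversed in none and too close to call in 14; that count includes this pair. If the pair is a new one of this class, no correction is applied: the difference in electronic energy is taken over in free energy, and eight times out of ten that misses by 0.8 kcal/mol or less; the ranking is kept in 184 of 198 ranked pairs; one reaction energy alone shifts by 2.0 kcal/mol in the median, at least double the 0.4 kcal/mol of a difference; what is measured is the change of the kind of energy, not the error of the harmonic treatment. This pair: a change of 0.9 kcal/mol in the difference, outside the 0.8 kcal/mol that covers eight pairs in ten; and the hydrogen member keeps the lower reaction energy from electronic energy to free energy.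

How often such an estimate holds was counted on some computed cases of the class; for further cases it may hold less often.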